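Start with what the drawing settles. `Br[C:2]([CH:1]=[CH2:3])=[CH2:8].c1coc(C[CH:7]=[O:4])c1>>Br[C:2]1=[CH:1][CH2:3][C@@H:7](Cc2ccco2)[O:4][CH2:8]1` shows the bromodiene `[CH2:3]=[CH:1][C:2](=[CH2:8])Br` adding across the carbonyl of the aldehyde `[O:4]=[CH:7]Cc1ccco1`. Two bonds form, C3-C7 and C8-O4, and a ring of six atoms closes with the oxygen in it. The bromine stays on C2 throughout. What carries the varied group? C7, the aldehyde carbon, bears a methylene, and that methylene bears a 2-furyl ring. The second reaction keeps the diene and puts a dimethylcarbamoyl group in place of the ring, in `CN(C)C(=O)C[CH:7]=[O:4]`. The group stands on the methylene next to C7, and that methylene is itself no reacting atom.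

What should such a change do? From the structures one would expect the dimethylcarbamoyl group to drain electron density from the aldehyde carbon and make the cycloaddition easier. The forecaster reasoned that the 2-furyl ring would be close to neutral through the methylene. The forecaster concluded that the dimethylcarbamoyl member would have the lower barrier. The forecaster expected the saturated carbon in between to weaken the effect on the gap.

First the terms of any energy: the level is ωB97M-V/def2-TZVP//B3LYP-D3(BJ)/def2-SVP in the gas phase, the energies are given in electronic energy and a barrier is counted from the separated molecules, unless something else is named. On the ordering of the two members, the blind forecast that the dimethylcarbamoyl member would have the lower barrier does not hold: the barrier in electronic energy above the separated molecules at ωB97M-V/def2-TZVP//B3LYP-D3(BJ)/def2-SVP in the gas phase for the 2-furyl member, 23.6 kcal/mol, is lower than that for the dimethylcarbamoyl member, 25.3 kcal/mol. How wide is the gap? The barrier in electronic energy above the separated molecules at ωB97M-V/def2-TZVP//B3LYP-D3(BJ)/def2-SVP in the gas phase of the 2-furyl member lies 1.7 kcal/mol below that of the dimethylcarbamoyl member. The blind forecast of 1.5 kcal/mol for the gap by which the dimethylcarbamoyl member would lie below the other, both barriers taken in electronic energy above the separated molecules at ωB97M-V/def2-TZVP//B3LYP-D3(BJ)/def2-SVP in the gas phase, came out 3.2 kcal/mol too large.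

What must be known next is what each transition state looks like. The changed group stands next to C7. The next bond to ask about is C3-C7, and then C8-O4. Any talk of progress along a bond needs a definition: bond orders are Wiberg bond orders in the IAO basis, at B3LYP-D3(BJ)/def2-SVP. Where on the path do the two saddle points stand? The transition state is central in both members. And the two new bonds, taken one at a time? The two members are about the same in the C3-C7 distance, the C8-O4 distance, the share of its change in bond order that C3-C7 has made and the share of its change in bond order that C8-O4 has made, all at the transition state.

Where does the step end? The reaction energy in electronic energy between the separate, relaxed molecules of the two sides at ωB97M-V/def2-TZVP//B3LYP-D3(BJ)/def2-SVP in the gas phase for the dimethylcarbamoyl member, -29.5 kcal/mol, is higher than that for the 2-furyl member, -30.7 kcal/mol. One check remains, on the barriers at the geometry's own level: the barrier in electronic energy above the separated molecules at B3LYP-D3(BJ)/def2-SVP in the gas phase for the 2-furyl member, 18.5 kcal/mol, is lower than that for the dimethylcarbamoyl member, 19.7 kcal/mol.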